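Which groups sit on the reacting atoms can be read straight from the labelled structures: `CC[n:5]1[n:3][c:9](-c2ccc([N+](=O)[O-])cc2)[o:6][c:2]1=O>>CC[N-:5][N+:3]#[C:9]c1ccc([N+](=O)[O-])cc1.O=[C:2]=[O:6]`. The step drawn here, read from left to right, is a loss of carbon dioxide from a 1,3,4-oxadiazol-2(3H)-one to a nitrile imine. The five-membered ring of the reactant runs from N5 through N3, C9, O6 and C2 and back to N5. N5 carries an ethyl group, the one alkyl substituent on the ring. C9 carries a phenyl ring with a nitro group at the para position. C2 carries an exocyclic carbonyl oxygen, and its two ring neighbours are O6 and N5. N3 and O6 bear no substituent, and no ring atom carries a formal charge as drawn. Two ring bonds break: C9-O6, between the ring oxygen and the aryl-bearing carbon, and N5-C2, between the carbonyl carbon and the ethyl-bearing nitrogen. C2-O6 rises to a double bond, and C2 ends with two oxygen atoms as its only neighbours, in the carbon dioxide. The other product is an open chain of N5, N3 and C9, with C9-N3 drawn as a triple bond. In that chain N3 bears a formal positive charge. N5 bears a formal negative charge, and its neighbours are the ethyl group and N3. C9 has two neighbours, N3 and the aryl group. The structures are the gas-phase ones throughout, and a solvent model is laid on them in single-point calculations; every barrier is taken from the reactant at its lowest located minimum; the level is B3LYP-D3(BJ)/def2-SVP throughout, and the kind of energy is electronic. For this step a barrier of 55.7 kcal/mol in the gas phase stands beside one of 52.4 kcal/mol in a conductor-like polarizable continuum model of acetonitrile: the change of medium shifts the barrier by -3.3 kcal/mol. Looking at all 111 counted steps of this class, the shifts centre on a median of -4.0 kcal/mol, with eight of ten inside -5.4 kcal/mol to -2.7 kcal/mol; this step is one of the counted; it lies within that span. Where a further step of this class comes in, its barrier in the gas phase less 4.0 kcal/mol stands for the one in the conductor-like model of acetonitrile, plus or minus 1.4 kcal/mol, the span's greatest distance from the median; the margin takes up the spread of the shift: how near a continuum model comes to a real solvent is another matter. Taking this step as the case, 55.7 kcal/mol less 4.0 kcal/mol is 51.7 kcal/mol; computed in the conductor-like model of acetonitrile, the barrier is 52.4 kcal/mol, so that 0.7 kcal/mol lies between the two, inside the margin; with nothing taken off the gap would be 3.3 kcal/mol.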